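What could a forecaster see of this step, and what could it not? It had the two drawn molecules, the bonds that change, the level of the calculation and the medium; it had no energy, no distance and no bond order. Partner A is `O=[C:1]=[CH:8]Cl`, which bears C1 and C8, and partner B is `COC(=O)[CH:4]=[O:3]`, which bears O3 and C4. The product as drawn holds a four-membered ring, with the chlorine and the ester group on neighbouring ring carbons. Two bonds must form, C8-C4 and C1-O3. What has to be known is how long each is at the saddle point, what that point looks like and what its height is.

The forecaster reasoned that C1 would be a very electrophilic site. It expected the lone pair of O3 to be the natural nucleophile. From that it expected C1-O3 to run ahead of C8-C4. It thought that C8-C4 would develop only as C8 swung in toward C4. The forecaster pictured C4 as electrophilic once O3 had donated. A transition state of that kind should show C1-O3 as a partly formed bond and C8-C4 as a long contact, and the forecaster put a definite length on each. The forecaster reasoned that the advanced oxygen bond and the lagging carbon bond would average out midway along the path. The forecaster concluded that the transition state would be central. It reasoned that the limits of the oxygen as a nucleophile and the closure of the ring would both add to the barrier, and it guessed a single value for that barrier.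

Now the calculation, one question at a time. What sort of path runs through this saddle point? Along the path the bonds change in one stage. How long is C8-C4 there? The optimised structure has a C8-C4 distance of 2.32 Å at the transition state. The forecast of 2.45 Å for C8-C4 was 0.13 Å too long, which counts as a hit. The scale for that distance comes from a C8-C4 distance of 1.55 Å at the product end of the path. And what of C1-O3? The saddle point places a C1-O3 distance of 1.87 Å at the transition state, and the forecast of 1.75 Å for C1-O3 was 0.12 Å too short, which counts as a hit. The matching yardstick is a C1-O3 distance of 1.37 Å at the product end of the path.

Can a distance alone say how much bond is there? A second measure comes next. By bond order is meant the Wiberg bond order in the IAO basis, by charge the IAO charge, at B3LYP-D3(BJ)/def2-SVP. What do the forming bonds carry at the saddle point? The bond order of C8-C4 at the transition state, 0.26, is smaller than that of C1-O3, 0.37. Of the bonds present from the start, the structure shows a bond order of 1.34 for C8-C1 at the transition state and a bond order of 1.50 for C4-O3. How far is that along the way to the product? C8-C4 has covered 27% of the way to its product bond order, and C1-O3 has covered 35% of the way to its product bond order. On average the two forming bonds stand at 31% of their change in bond order. On the look of the saddle point, the blind forecast that the transition state would be central does not hold: the transition state is early.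

Does charge pass between the partners at this point? Partner A has given up 0.07 e of charge at the transition state, and partner B has taken up 0.07 e of charge at the transition state. Which orbital pair stands nearer? The gap from the HOMO of partner B to the LUMO of partner A at B3LYP-D3(BJ)/def2-SVP, 5.3 eV, is larger than the gap from the HOMO of partner A to the LUMO of partner B at B3LYP-D3(BJ)/def2-SVP, 4.0 eV.

The last questions concern energy. What follows is electronic energy at ωB97M-V/def2-TZVP on geometries from B3LYP-D3(BJ)/def2-SVP in the gas phase wherever nothing else is named, with each barrier counted from the complex of the two partners. What has to be paid to bend the partners into this shape, and what comes back from their contact? The 17.6 kcal/mol of electronic energy to distort partner A, the 4.3 kcal/mol of electronic energy to distort partner B and the electronic interaction energy of -10.7 kcal/mol between them add up to the barrier of 11.2 kcal/mol in electronic energy above the separated molecules at B3LYP-D3(BJ)/def2-SVP in the gas phase. Between the ends of the path stands a reaction energy of -35.5 kcal/mol in electronic energy between the minima at the two ends of the path at ωB97M-V/def2-TZVP//B3LYP-D3(BJ)/def2-SVP in the gas phase. What remains is the height of the saddle point. The calculation arrives at a barrier in electronic energy above the complex of the two partners at ωB97M-V/def2-TZVP//B3LYP-D3(BJ)/def2-SVP in the gas phase that comes to 21.8 kcal/mol. The blind forecast of 28.0 kcal/mol for the barrier in electronic energy above the complex of the two partners at ωB97M-V/def2-TZVP//B3LYP-D3(BJ)/def2-SVP in the gas phase was 6.2 kcal/mol too high.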